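`C/[CH:9]=[CH:1]/OC(F)(F)F.N#Cc1ccc([C:2](=[O:7])[O:4][OH:5])cc1>>C[C@H:9]1[C@H:1](OC(F)(F)F)[O:5]1.N#Cc1ccc([C:2]([OH:7])=[O:4])cc1`

`C/[CH:9]=[CH:1]/C.N#Cc1ccc([C:2](=[O:7])[O:4][OH:5])cc1>>C[C@@H:9]1[C@@H:1](C)[O:5]1.N#Cc1ccc([C:2]([OH:7])=[O:4])cc1`

The two reactions shown share their class: either one, taken from left to right as drawn, is an epoxidation of an alkene by a peracid (the Prilezhaev reaction).

Both reactions start from the same peracid, `N#Cc1ccc([C:2](=[O:7])[O:4][OH:5])cc1`, and give the same carboxylic acid, `N#Cc1ccc([C:2](=[O:4])[OH:7])cc1`, and the atom labels carry over from one reaction to the other. Beside the peracid, the left-hand side holds the alkene `C/[CH:9]=[CH:1]/OC(F)(F)F` in the trifluoromethoxy member and the alkene `C/[CH:9]=[CH:1]/C` in the methyl member. Beside the carboxylic acid, the right-hand side holds the epoxide `C[C@@H:9]1[O:5][C@H:1]1OC(F)(F)F` in the trifluoromethoxy member and the epoxide `C[C@H:9]1[O:5][C@@H:1]1C` in the methyl member. Each epoxide is a three-membered ring of two carbons and one oxygen. In both members, C9-O5 forms, C1-O5 forms, and C9-C1 drops to a single bond. On the peracid's side of the drawing, O5-O4 is lost, O5-H5 is lost, and H5-O7 forms. C2-O7 drops to a single bond, and O4-C2 rises to a double bond. The one group that is changed stands on C1: a trifluoromethoxy group, attached through its own oxygen atom, in the trifluoromethoxy member, and a methyl group in the methyl member. On the left-hand side, C1 is an alkene carbon; on the right-hand side, it is a ring carbon. On each side, the group therefore sits directly on an atom whose bonds change.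

Which member has the lower, that is the more negative, reaction energy is said only for differences above 1.0 kcal/mol; reactants and products keep their gas-phase structures, and the solvent model is applied to these in a single-point calculation; only the medium changes; the reaction energies stay electronic and at B3LYP-D3(BJ)/def2-SVP; one definition serves both members: right-hand side less left-hand side, taken between the separate, relaxed molecules of the two sides.

The trifluoromethoxy member has a reaction energy of -53.2 kcal/mol in the gas phase, the methyl member one of -51.7 kcal/mol; the two differ by 1.5 kcal/mol, with the trifluoromethoxy member the lower.

Taken in a conductor-like polarizable continuum model of toluene, the reaction energy is -54.8 kcal/mol in the trifluoromethoxy member's case and -53.5 kcal/mol in the methyl member's; the trifluoromethoxy member's reaction energy is the lower of the two, by 1.3 kcal/mol.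

Run the methyl member's reaction forwards and the trifluoromethoxy member's backwards, on paper: the energy of that exchange is the methyl member's reaction energy less the trifluoromethoxy member's.

Putting the conductor-like model of toluene in place of the gas phase shifts the trifluoromethoxy member's reaction energy by -1.6 kcal/mol and the methyl member's by -1.8 kcal/mol; the difference reads +1.5 kcal/mol in the gas phase and +1.3 kcal/mol in the conductor-like model of toluene and so changes by 0.2 kcal/mol.

From 412 reactions of this class 570 pairs were formed and counted: signs aside, the median is 1.5 kcal/mol for a reaction energy's shift and 0.2 kcal/mol for a difference's change, and 0.5 kcal/mol bounds the change in eight pairs out of ten; 314 pairs can be ranked in the gas phase, and in the conductor-like model of toluene the ranking is unchanged in 302, reversed in none and lost, as too close, in 12; this pair is part of that count.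

For one more pair from the class, estimate the difference in the conductor-like model of toluene by the one in the gas phase; eight times out of ten the two lie within 0.5 kcal/mol; the ranking is kept in 302 of 314 ranked pairs; one reaction energy alone shifts by 1.5 kcal/mol in the median, at least double the 0.2 kcal/mol of a difference; the accuracy of the continuum model is not what these counts test.

In this pair the difference changes by 0.2 kcal/mol, within the rule's 0.5 kcal/mol; in the gas phase as in the conductor-like model of toluene, the lower reaction energy belongs to the trifluoromethoxy member.

How often such an estimate holds was counted on some computed cases of the class; for further cases it may hold less often.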